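Let us put the step on the board: `c1c(-c2cc(C(F)(F)F)ccc2)oc(C[N:2]2CCN3CCC2CC3)c1.c1c([CH2:4][Br:9])ccc(c1)F>>Fc1ccc([CH2:4][N@@+:2]2(Cc3ccc(-c4cccc(C(F)(F)F)c4)o3)CCN3CCC2CC3)cc1.[Br-:9]`. The forecaster reasoned that two neutral partners would become an ammonium cation and a bromide anion. It argued that this separation of charge would cost energy and that only the attraction within the ion pair would offset it. As drawn, the step is a displacement of halide from an alkyl halide by a tertiary amine.

We read the rest off the structures. N2 is a ring nitrogen that carries the furylmethyl arm, and C4 is the methylene carbon between the fluorinated ring and Br9. The bond N2-C4 forms and C4-Br9 breaks.

The forecaster expected the benzylic position to help because the aromatic ring would stabilise a partly cationic C4. Bromide should also leave well, and that should help the barrier too. The forecaster judged N2 a fairly strong donor because the cage would tie back its alkyl groups and keep the lone pair exposed. It expected the furylmethyl arm and the neighbouring bridgehead carbon to hamper the approach somewhat. The two partners should be well bound through contact between their aromatic parts, and giving up some of that contact should push the barrier up a little. The forecaster concluded with one figure for the barrier from this balance.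

For the geometry, the forecaster reasoned that the benzylic transition state would be loose, with C4-Br9 much stretched. It judged that charge separation would make the transition state fairly advanced, but it expected N2-C4 to stay clearly longer than in the product.

Now we turn to the calculation. The origin of the structures and energies is OrbMol v2 (a neural network potential). Values are gas-phase electronic energy, measured from the complex of the two partners, except where stated.

How high is the climb? The calculation returns a 26.5 kcal/mol barrier. The blind guess of 20.0 kcal/mol for the barrier proved 6.5 kcal/mol too low. The path began from one initial conformer.

What do the two bonds look like at the transition state? Charges and Wiberg bond orders are those of GFN2-xTB. On the new bond, we find N2-C4 at 1.54 Å at the path's end. The computed saddle point has an N2-C4 bond order of 0.35 at the transition state, with N2-C4 at 2.02 Å in the transition structure. The forecast of 2.10 Å for N2-C4 lay 0.08 Å too long.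

Over to the bond to bromine, where the reactant has C4-Br9 of length 1.97 Å in the path's first minimum. The saddle point shows a C4-Br9 bond order of 0.43 at the saddle, with a C4-Br9 distance of 2.63 Å in the transition state. The forecast of 2.55 Å for C4-Br9 turned out 0.08 Å too short. The potential imitates ωB97M-V in def2-TZVPD.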